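Let us start with what is on the board: `O=[C:8]=[C:7](F)F.COC(=O)O[C:2]#[C:1]C(F)(F)F>>COC(=O)O[C:2]1=[C:1](C(F)(F)F)[C:7](F)(F)[C:8]1=O`. On the left, C7 carries two fluorines and is double-bonded to C8, and C8 carries the carbonyl oxygen. On the alkyne, C2 carries the oxygen of the methyl carbonate group, and C1 carries the trifluoromethyl group.

The step drawn here, read from left to right, is a [2+2] cycloaddition of a ketene with an alkyne to a cyclobutenone.

Reading across the arrow, C7 is joined to C1 and C8 to C2, so a ring of four carbons closes. Those are the two new bonds, C7-C1 and C8-C2. C7-C8 drops to a single bond. C2-C1, a triple bond on the left, stands as a double bond in the ring.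

We work from one set of structures: the saddle point and the minima on both sides are optimised at B3LYP-D3(BJ)/def2-SVP, and every other level is a single point on those structures. How high is the saddle point at the level of its own optimisation? What number does each of the other levels give for this same saddle point? And what do they give for the far end of the path?

Unless something else is named, an energy here is an electronic energy at B3LYP-D3(BJ)/def2-SVP in the gas phase and a barrier is counted from the separated molecules.

We begin with the level of the optimisation, which has a barrier of 7.9 kcal/mol in electronic energy above the separated molecules at B3LYP-D3(BJ)/def2-SVP in the gas phase. The first single point brings a barrier of 10.5 kcal/mol in electronic energy above the separated molecules at B3LYP-D3(BJ)/def2-TZVP//B3LYP-D3(BJ)/def2-SVP in the gas phase. The second brings a barrier of 12.8 kcal/mol in electronic energy above the separated molecules at M06-2X/6-311+G(d,p)//B3LYP-D3(BJ)/def2-SVP in the gas phase. The third brings a barrier of 14.0 kcal/mol in electronic energy above the separated molecules at M06-2X/def2-TZVP//B3LYP-D3(BJ)/def2-SVP in the gas phase. The last one on our board brings a barrier of 13.9 kcal/mol in electronic energy above the separated molecules at ωB97X-D/6-311+G(d,p)//B3LYP-D3(BJ)/def2-SVP in the gas phase.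

Now we turn to the far end of the path, the ring itself. We write down a reaction energy of -82.2 kcal/mol in electronic energy between the separate, relaxed molecules of the two sides at B3LYP-D3(BJ)/def2-SVP in the gas phase. Beside it goes a reaction energy of -75.3 kcal/mol in electronic energy between the separate, relaxed molecules of the two sides at B3LYP-D3(BJ)/def2-TZVP//B3LYP-D3(BJ)/def2-SVP in the gas phase. The next entry is a reaction energy of -80.4 kcal/mol in electronic energy between the separate, relaxed molecules of the two sides at M06-2X/6-311+G(d,p)//B3LYP-D3(BJ)/def2-SVP in the gas phase. After that we have a reaction energy of -78.0 kcal/mol in electronic energy between the separate, relaxed molecules of the two sides at M06-2X/def2-TZVP//B3LYP-D3(BJ)/def2-SVP in the gas phase. The column closes with a reaction energy of -83.2 kcal/mol in electronic energy between the separate, relaxed molecules of the two sides at ωB97X-D/6-311+G(d,p)//B3LYP-D3(BJ)/def2-SVP in the gas phase.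

Back at the saddle point, we set each single point beside the level of the optimisation, in the same order as before. We take the first entry: in electronic energy in the gas phase, the change from B3LYP-D3(BJ)/def2-SVP to B3LYP-D3(BJ)/def2-TZVP//B3LYP-D3(BJ)/def2-SVP raises the barrier, counted from the separated molecules, by 2.6 kcal/mol. For the second entry, in electronic energy in the gas phase, the change from B3LYP-D3(BJ)/def2-SVP to M06-2X/6-311+G(d,p)//B3LYP-D3(BJ)/def2-SVP raises the barrier, counted from the separated molecules, by 4.9 kcal/mol. For the third, in electronic energy in the gas phase, the change from B3LYP-D3(BJ)/def2-SVP to M06-2X/def2-TZVP//B3LYP-D3(BJ)/def2-SVP raises the barrier, counted from the separated molecules, by 6.1 kcal/mol. And for the last, in electronic energy in the gas phase, the change from B3LYP-D3(BJ)/def2-SVP to ωB97X-D/6-311+G(d,p)//B3LYP-D3(BJ)/def2-SVP raises the barrier, counted from the separated molecules, by 6.0 kcal/mol.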